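`Brc1ccc([CH2:4][OH:6])cc1.CC(C)[CH:3]=[O:1]>>Brc1ccc([CH:4]=[O:6])cc1.CC(C)[CH2:3][OH:1]`

`COC(OC)[CH2:4][OH:6].CC(C)[CH:3]=[O:1]>>COC(OC)[CH:4]=[O:6].CC(C)[CH2:3][OH:1]`

The two reactions shown share their class: either one, taken from left to right as drawn, is an uncatalysed transfer of two hydrogens from an alcohol to a carbonyl group.

Both reactions have the same aldehyde on the left-hand side, its carbonyl group made up of C3 and O1, and the primary alcohol derived from it on the right-hand side. The second molecule on the left is a primary alcohol in each case, with C4 bearing H4 and O6 bearing H6, and the second molecule on the right is the aldehyde derived from that alcohol. The bond changes are common to both. The right-hand side has two bonds that the left-hand side lacks, H4-C3 and H6-O1, and has lost two, H4-C4 and O6-H6. C4-O6 rises to a double bond, and C3-O1 drops to a single bond. One group is changed. The 4-bromophenyl member has a benzene ring bonded to C4 through a ring carbon, with bromine on the ring carbon para to that one. The dimethoxymethyl member has in its place a carbon bonded to C4 that bears two methoxy groups and one hydrogen. On both sides of each reaction the group stands directly on C4, an atom whose bonds change. The bromine stands neither on such an atom nor next to one; the two methoxy groups stand on the carbon next to C4.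

For both members the reaction energy is taken between the separate, relaxed molecules of the two sides, right-hand side less left-hand side; reaction energies are ranked with their signs, the more negative being the lower, and not ranked at 1.0 kcal/mol or less apart; the four numbers rest on the structures optimised in the gas phase; the four reaction energies are electronic energies, computed at B3LYP-D3(BJ)/def2-SVP.

The 4-bromophenyl member's reaction energy in the gas phase amounts to -3.5 kcal/mol, the dimethoxymethyl member's to 5.9 kcal/mol: the 4-bromophenyl member is lower in reaction energy by 9.4 kcal/mol.

In a conductor-like polarizable continuum model of toluene, -3.2 kcal/mol is computed as the reaction energy of the 4-bromophenyl member, 6.1 kcal/mol as that of the dimethoxymethyl member; the 4-bromophenyl member's reaction energy is the lower of the two, by 9.3 kcal/mol.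

The difference, the dimethoxymethyl member's reaction energy less the 4-bromophenyl member's, is itself a reaction energy: that of a formal exchange, the dimethoxymethyl member's reaction run forwards and the 4-bromophenyl member's run backwards.

Between the gas phase and the conductor-like model of toluene the shifts in reaction energy are +0.3 kcal/mol for the 4-bromophenyl member, +0.2 kcal/mol for the dimethoxymethyl member; the difference was +9.4 kcal/mol and becomes +9.3 kcal/mol: a change of 0.1 kcal/mol.

Within the class (242 counted pairs from 215 reactions), the median shift of a reaction energy is 0.5 kcal/mol in size, the median change of a difference 0.3 kcal/mol; eight in ten differences change by 0.6 kcal/mol or less; 153 pairs can be ranked in the gas phase, and in the conductor-like model of toluene the ranking is unchanged in 146, reversed in none and lost, as too close, in 7; this pair is part of that count.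

On a further pair from this class, carry the difference in the gas phase over unchanged; eight times out of ten the difference in the conductor-like model of toluene lies within 0.6 kcal/mol of that; of the 153 ranked pairs the ranking survives in 146; one reaction energy alone shifts by 0.5 kcal/mol in the median, more than the 0.3 kcal/mol of a difference but short of double; the counts compare one setting with the other and give no verdict on the continuum model.

Held against that rule, this pair's difference changes by 0.1 kcal/mol, within the rule's 0.6 kcal/mol; the ranking is the same both times: the 4-bromophenyl member lies lower in the gas phase and in the conductor-like model of toluene.

How often such an estimate holds was counted on some computed cases of the class; for further cases it may hold less often.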